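Two bonds have to be made in `[CH:8]#[N+:3][NH-:7].CO/[CH:6]=[CH:5]\C>>CO[C@H:6]1[NH:7][N:3]=[CH:8][C@H:5]1C`: C8-C5 and N7-C6. To pay for them, C8-N3 drops to a double bond and C5-C6 drops to a single bond. As drawn, from left to right, this step is a 1,3-dipolar cycloaddition of a nitrile imine to an alkene. The nitrile imine `[CH:8]#[N+:3][NH-:7]` is a chain of three heavy atoms: C8 carries one hydrogen and a triple bond to N3, N3 carries the formal plus charge, and N7 carries one hydrogen and the formal minus charge. The alkene `C/[CH:5]=[CH:6]\OC` has a methyl group on C5 and a methoxy group on C6, drawn cis across the double bond. The product `CO[C@H:6]1[NH:7][N:3]=[CH:8][C@H:5]1C` carries no formal charges, and its five-membered ring runs C6, N7, N3, C8, C5. The drawing places N7 on the methoxy-bearing carbon and C8 on the methyl-bearing carbon, and it shows C5 and C6 as stereocentres. A solvent model enters by single points alone, on the geometries optimised in the gas phase; each barrier stands above the separated molecules; the level is B3LYP-D3(BJ)/def2-SVP throughout, and the kind of energy is electronic. In the gas phase this step's barrier is 2.8 kcal/mol; in a conductor-like polarizable continuum model of acetonitrile it is 5.7 kcal/mol, a shift of +2.9 kcal/mol with the change of medium. Among the steps counted for the class, 217 in all, the shift of the barrier has +2.2 kcal/mol as its median and +1.4 kcal/mol to +3.0 kcal/mol as the span of eight in ten; this step is one of the counted; it lies within that span. With a further step of the class in view, the class's rule gives that step's barrier in the conductor-like model of acetonitrile as the one in the gas phase plus 2.2 kcal/mol, in most cases within 0.8 kcal/mol, the farthest that the span runs from its median; such a margin leaves the continuum model's own error aside. For the step at hand, 2.8 kcal/mol plus 2.2 kcal/mol gives 5.0 kcal/mol; computed in the conductor-like model of acetonitrile, the barrier is 5.7 kcal/mol; the two lie 0.7 kcal/mol apart, inside the margin; without the 2.2 kcal/mol of the rule the gap is 2.9 kcal/mol.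

How often such an estimate holds was counted on some computed cases of the class; for further cases it may hold less often.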